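Looking at `C[CH:4]=[O:6]` and `C=[CH:3][C:5](N)=O` next to `C=[CH:3][C@@H:4](C)[O:6][C:5](N)=O`, the forecaster thought of a four-centre exchange. The forecaster pictured the aldehyde's carbonyl group slotting into the bond between the vinyl carbon and the amide carbon.

What the drawings say on their own: C4-C3 forms, O6-C5 forms and C5-C3 breaks. C4-O6 drops to a single bond. The reacting atoms C3, C4, O6 and C5 make a ring of four atoms at the transition state. The product is one molecule.

Now the reasoning toward the guesses. The forecaster argued that a four-membered arrangement would give poor overlap, with orbitals that should point across the ring. The forecaster judged the amide carbon to be electrophilic and the aldehyde oxygen to be a usable nucleophile, which should help the oxygen-carbon contact. The forecaster thought the vinyl carbon would be a weak nucleophile toward the aldehyde carbon. It reasoned that the methyl group on that carbon would give no help. It also reasoned that donation from the amino group would leave the cost of disturbing the amide carbonyl undiminished. From all this the forecaster expected a costly barrier. For the lengths, the forecaster expected the oxygen-carbon contact to be the tighter of the two new contacts. The carbon-carbon contact was expected to be the wider one. The forecaster reasoned that every partial bond would be roughly equally made or unmade, and it concluded that the transition state should be central.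

The energies are electronic energies at B3LYP-D3/TZVP in the gas phase, each side as the set optimised it, each molecule on its own: the energies and the saddle point come from the RGD1 data set, which assigned the saddle point to this reaction with a trained classifier and reports no path followed from it at a DFT level. Ours are the bond orders (Wiberg, IAO basis) and the IAO charges, at B3LYP-D3(BJ)/def2-SVP on the set's geometries.

Geometry of the four-atom ring comes next in my notes. For the new carbon-carbon bond, the optimised saddle point has C4-C3 at 1.75 Å at the transition state. On that distance: the forecast of 2.15 Å for C4-C3 was 0.40 Å too long. The new bond to oxygen is found with O6-C5 at 1.85 Å. The forecast of 1.90 Å for O6-C5 was 0.05 Å too long, which counts as a hit. But the guess that the oxygen-carbon contact would be tighter than the new carbon-carbon contact did not hold. The bond that breaks shows C5-C3 at 1.78 Å.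

Bond orders for the same picture: the ring carries a C4-C3 bond order of 0.63, an O6-C5 bond order of 0.40 and a C5-C3 bond order of 0.57. The old carbonyl bond has a C4-O6 bond order of 1.17. Expressed as shares of the change between reactant and product: C4-C3 has made 62% of its change in bond order, and O6-C5 has made 39% of its change in bond order. For the breaking bond, C5-C3 has made 43% of its change in bond order. These shares are less even than the forecaster expected, with C4-C3 furthest along. Averaging over the set, the three forming and breaking bonds have made 48% of their change in bond order on average. As to where the saddle point sits, the blind forecast that the transition state would be central holds: this is a central transition state.

Energies to close. Comparing the two sides yields a -16.7 kcal/mol reaction energy. For the back reaction the data set has a reverse barrier of 89.9 kcal/mol above the product. In the forward direction the calculation gives a barrier of 73.2 kcal/mol above the separate reactants. Regarding this height, the blind forecast of 56.0 kcal/mol for the barrier was 17.2 kcal/mol too low.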